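`[H]/N=[C:1](\N)[O:4]/[C:7](O)=[N:6]/C`

What sits on the reacting atoms as drawn? C1 carries an imino group with its hydrogen and an amino group. C7 carries a hydroxyl group and a double bond to N6, and N6 carries a methyl group. The step is drawn as `[H]/N=[C:1](\N)[O:4]/[C:7](O)=[N:6]/C>>[H]/N=[C:1](\N)[N:6](C)[C:7](O)=[O:4]`. In this step, as in every member of its class, a carbon-nitrogen bond forms, a carbon-oxygen bond breaks, a carbon-oxygen single bond becomes a double bond and a carbon-nitrogen double bond becomes a single bond; the members are steps that start from one molecule, all from two public data sets and recomputed here. Of a structure only the changing bonds, and which of them have an atom in common, decide on membership; 9 non-hydrogen atoms is the largest member's size.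

What is the reactant as a whole? It is one open chain, drawn with no ring, and the oxygen O4 joins its two carbon centres, C1 and C7.

Which bonds change, and between which atoms? C1-N6 forms and C1-O4 breaks. C7-O4 rises to a double bond and C7-N6 drops to a single bond.

What shape do the reacting atoms take at the saddle point? C1, O4, C7 and N6 form a ring of four atoms there.

What is new in the product? It is a carbamic acid whose nitrogen N6 bears the methyl group and C1. C1 now bears three nitrogens, and O4 sits on C7 alone, as the double-bonded oxygen beside the hydroxyl group.

Counted from the minimum at the reactant end of the path: electronic energies, gas phase, geometries from B3LYP-D3(BJ)/def2-SVP throughout.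

At M06-2X/def2-TZVP this step's barrier is 39.9 kcal/mol, at ωB97M-V/def2-TZVP 37.0 kcal/mol: a move by -2.9 kcal/mol. The class's own record, 50 steps computed alike: a median move of -2.9 kcal/mol, eight of ten from -4.6 kcal/mol to -2.2 kcal/mol: this step lies inside that span. Take the barrier at M06-2X/def2-TZVP of a next step computed alike and add the median of its class; the barrier at ωB97M-V/def2-TZVP should lie within 1.7 kcal/mol of that: of the steps counted, eight of ten or more bear that out. This step's own barriers, 39.9 kcal/mol at M06-2X/def2-TZVP and 37.0 kcal/mol at ωB97M-V/def2-TZVP, differ by 2.9 kcal/mol; once the median is added the distance is 0.0 kcal/mol (the sum: 37.0 kcal/mol): within the allowance. This step belongs to the 50 steps counted.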